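In `C[S@@:8](=O)[O:4][CH2:3][C:2](C(F)F)=[CH2:7]>>C[S@:8](=O)([CH2:7][C:2](C(F)F)=[CH2:3])=[O:4]`, C7-S8 forms and C3-O4 breaks. As drawn, from left to right, this step is a [2,3] rearrangement of an allyl sulfinate to an allyl sulfone. In the reactant, S8 carries a methyl group, an oxo oxygen and O4, and O4 links it to the methylene carbon C3. C3 is attached to C2, which bears a difluoromethyl group and a double bond to the methylene end C7. C3 and C7 each carry two hydrogens and no other substituent. Across the step, C7-C2 drops to a single bond, C2-C3 rises to a double bond, and O4-S8 rises to a double bond. O4 becomes an oxo oxygen. At the saddle point, the reacting atoms S8, O4, C3, C2 and C7 form a ring of five atoms. In the product, a sulfone, S8 is bonded to four atoms: the methyl carbon, two oxo oxygens and C7. C7 is the methylene link between S8 and C2, and C3 is the methylene end of the double bond at C2. All barriers rest on electronic energies from B3LYP-D3(BJ)/def2-SVP; the zero of every barrier is the reactant at its lowest located minimum; every structure stays as optimised in the gas phase; a solvent model changes the energy alone. In a conductor-like polarizable continuum model of acetonitrile this step's barrier is 31.6 kcal/mol; in the SMD (solvation model based on density) continuum model of acetonitrile it is 31.7 kcal/mol, and the shift is +0.1 kcal/mol. Among the steps counted for the class, 96 in all, the same change of model shifts the barrier by +0.5 kcal/mol in the median, and by +0.3 kcal/mol to +0.9 kcal/mol in eight of ten; this step belongs to those counted and lies below that span. For a further step that belongs to this class, the estimate of the barrier in the SMD model of acetonitrile is the value in the conductor-like model of acetonitrile plus 0.5 kcal/mol; the margin on that is 0.4 kcal/mol (so far does the span reach from its median); what the margin covers is the shift's spread among the counted steps, not a model's error; with 0.4 kcal/mol of margin on 0.5 kcal/mol, eight cases of ten share the sign of the shift, while its size runs from +0.3 kcal/mol to +0.9 kcal/mol. On the present step 31.6 kcal/mol plus 0.5 kcal/mol comes out at 32.1 kcal/mol; computed in the SMD model of acetonitrile, the barrier is 31.7 kcal/mol, so that 0.4 kcal/mol lies between the two, inside the margin; the barrier in the conductor-like model of acetonitrile, left as it is, lies 0.1 kcal/mol from the value computed in the SMD model of acetonitrile: nearer than the rule's estimate; the margin goes by the span's longer side, so a step past the end that lies nearer the median may still be inside it.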